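What is on the page before any energy is named? The reaction as drawn is `C[C:6]#[N+:9][N-:7][C:8](c1cc(F)cc(F)c1)=[C:10](C)[CH3:5]>>C/[CH:6]=[N:9]/[N:7]=[C:8](/c1cc(F)cc(F)c1)[C:10](C)=[CH2:5]`. On the left, C6 carries a methyl group and stands in a triple bond to N9, which bears a positive formal charge. N9 is joined to N7, which bears a negative formal charge, and N7 is joined to C8. C8 carries a phenyl ring with two fluorine atoms and a double bond to C10. C10 carries two methyl groups, and one of them, C5, holds the hydrogen named H5. On the right, the former H5 stands on C6 and C5 is a methylene end. Which bonds have to change? The H5-C6 bond forms and the H5-C5 bond breaks, while C5-C10 and C8-N7 each rise to a double bond, C10-C8 drops to a single bond and C6-N9 drops from a triple to a double bond. The step drawn here, read from left to right, is a [1,6] shift of hydrogen from a methyl group, cis to the dipole on the far carbon of the vinyl group, to the nitrile carbon of an N-vinyl nitrile imine, giving an azine. This shift is one of two rival steps of this nitrile imine, and this calculation does not show it to beat the other, ring closure to a 4H-pyrazole.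

What has to be known before a barrier for this shift means anything? First, where the structures come from. The saddle point and the minima on both sides were optimised at B3LYP-D3(BJ)/def2-SVP, and each other level named here is a single point on those geometries. Second, how far the figure differs from level to level. Does the basis set make a difference? Does the functional? The setting, unless another is named: electronic energy, B3LYP-D3(BJ)/def2-SVP, the gas phase, with a barrier measured from the reactant at its lowest located minimum.

Start with the basis set: with B3LYP-D3(BJ)/def2-SVP as the reference, B3LYP-D3(BJ)/def2-TZVP//B3LYP-D3(BJ)/def2-SVP moves the barrier, counted from the reactant at its lowest located minimum, by no more than 1.0 kcal/mol, in electronic energy in the gas phase: the two values count as about the same. Now a different functional: with B3LYP-D3(BJ)/def2-SVP as the reference, PBE0-D3(BJ)/def2-SVP//B3LYP-D3(BJ)/def2-SVP moves the barrier, counted from the reactant at its lowest located minimum, by no more than 0.8 kcal/mol, in electronic energy in the gas phase: the two values count as about the same. Two levels remain, and each differs from the reference in both functional and basis set. For the first of them, with B3LYP-D3(BJ)/def2-SVP as the reference, ωB97X-D/6-311+G(d,p)//B3LYP-D3(BJ)/def2-SVP gives a barrier, counted from the reactant at its lowest located minimum, that is 1.6 kcal/mol higher, in electronic energy in the gas phase. For the second, with B3LYP-D3(BJ)/def2-SVP as the reference, ωB97X-D/def2-TZVP//B3LYP-D3(BJ)/def2-SVP gives a barrier, counted from the reactant at its lowest located minimum, that is 2.2 kcal/mol higher, in electronic energy in the gas phase.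

With the shifts stated, how high is the barrier itself? In the calculation, on the geometries optimised at B3LYP-D3(BJ)/def2-SVP, the saddle point's and those of the minima on both sides, the barrier in electronic energy above the reactant at its lowest located minimum in the gas phase comes to 22.3 kcal/mol at B3LYP-D3(BJ)/def2-SVP, 23.3 kcal/mol at B3LYP-D3(BJ)/def2-TZVP, 21.5 kcal/mol at PBE0-D3(BJ)/def2-SVP, 23.9 kcal/mol at ωB97X-D/6-311+G(d,p) and 24.5 kcal/mol at ωB97X-D/def2-TZVP.

One question remains: how do the two ends of the path stand to each other at these levels? At the level of the geometries, the calculation has a reaction energy that comes to -21.0 kcal/mol between the reactant and the product, each at its lowest located minimum, in electronic energy at B3LYP-D3(BJ)/def2-SVP in the gas phase. Next comes a reaction energy that comes to -22.0 kcal/mol between the reactant and the product, each at its lowest located minimum, in electronic energy at B3LYP-D3(BJ)/def2-TZVP//B3LYP-D3(BJ)/def2-SVP in the gas phase. Then there is a reaction energy that comes to -19.9 kcal/mol between the reactant and the product, each at its lowest located minimum, in electronic energy at PBE0-D3(BJ)/def2-SVP//B3LYP-D3(BJ)/def2-SVP in the gas phase. The fourth level brings a reaction energy that comes to -25.4 kcal/mol between the reactant and the product, each at its lowest located minimum, in electronic energy at ωB97X-D/6-311+G(d,p)//B3LYP-D3(BJ)/def2-SVP in the gas phase. The fifth level brings a reaction energy that comes to -24.5 kcal/mol between the reactant and the product, each at its lowest located minimum, in electronic energy at ωB97X-D/def2-TZVP//B3LYP-D3(BJ)/def2-SVP in the gas phase.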